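Bonds to make in `CC[CH:8]=[N+:1]=[N-:3].C1CC1[C:5]#[CH:4]>>CC[C@@H:8]1[N:1]=[N:3][CH:4]=[C:5]1C1CC1`: C8-C5 and N3-C4. C8-N1 drops to a single bond, and the triple bond C5-C4 ends up as a double bond. C8, N1, N3, C4 and C5 close into a five-membered ring. That was the cyclopropyl member, with `C1CC1[C:5]#[CH:4]` as the alkyne. The methyl member is `CC[CH:8]=[N+:1]=[N-:3].C[C:5]#[CH:4]>>CC[C@@H:8]1[N:1]=[N:3][CH:4]=[C:5]1C`, same atoms, same labels.

The one thing swapped is the group on C5: cyclopropyl in one member, methyl in the other. So the change sits directly on an atom that gains a bond, while C4, the other alkyne carbon, carries hydrogen in both.

Open questions for myself. What does the swap do to the barrier, and by how much? Does C8-C5, the bond ending on the substituted carbon, look different from one member to the other at the transition state? What about N3-C4, which ends on the neighbour of that carbon? How evenly do the two bonds form in each member? And where does the step end?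

Energy convention for these notes: unless something else is named, an energy here is an electronic energy at ωB97M-V/def2-TZVP on geometries from B3LYP-D3(BJ)/def2-SVP in the gas phase and a barrier is counted from the separated molecules. Now the barrier pair from the calculation: going from the methyl member to the cyclopropyl member lowers the barrier in electronic energy above the separated molecules at ωB97M-V/def2-TZVP//B3LYP-D3(BJ)/def2-SVP in the gas phase by 1.4 kcal/mol, from 16.6 kcal/mol to 15.2 kcal/mol.

On to the saddle points, with the convention for bonds written down here: bond orders are Wiberg bond orders in the IAO basis, at B3LYP-D3(BJ)/def2-SVP. The group stands on C5. The bond to ask about next is C8-C5, then N3-C4, then the share of change they have made between them. In the optimised structures, the two members are about the same in the C8-C5 distance, the N3-C4 distance, the mean share of their change in bond order that the two forming bonds have made and the synchronicity, all at the transition state. For the position along the path, the transition state is early in both members.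

Where does each member end up? Computed for the two products, the reaction energy in electronic energy between the separate, relaxed molecules of the two sides at ωB97M-V/def2-TZVP//B3LYP-D3(BJ)/def2-SVP in the gas phase for the methyl member, -58.1 kcal/mol, and that for the cyclopropyl member, -59.0 kcal/mol, are about the same.

Last note, the pair of barriers once more, taken from the geometry calculation itself: the barrier in electronic energy above the separated molecules at B3LYP-D3(BJ)/def2-SVP in the gas phase for the cyclopropyl member, 12.2 kcal/mol, is lower than that for the methyl member, 13.4 kcal/mol.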